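What sits at the reacting atoms of this molecule, and which bonds change when it comes apart?

Start with the drawing: `O=[C:9]1[CH2:4][C@@:1](c2ccoc2)(C(F)(F)F)[O:6]1>>O=[C:9]=[CH2:4].FC(F)(F)[C:1](c1ccoc1)=[O:6]`. The step drawn here, read from left to right, is a [2+2] cycloreversion of a beta-lactone to a ketene and a carbonyl compound.

C1 is the stereocentre of the reactant. It bears a trifluoromethyl group and a furan ring, attached through a ring carbon that is not next to the furan oxygen. Its other two neighbours are O6 and C4. C4 is a methylene carbon with two hydrogens, and it links C1 to the carbonyl carbon C9. C9 carries the carbonyl oxygen outside the ring and is bonded to O6. The ring of the reactant has four atoms: C1, C4, C9 and O6.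

Two bonds break: C4-C1 and O6-C9. The methylene carbon and the carbonyl carbon make up the ketene, where C4-C9 rises to a double bond. C1 and O6 make up the other product, a ketone with the trifluoromethyl group and the furan ring on its carbonyl carbon, where C1-O6 rises to a double bond. The stereocentre at C1 is gone in that ketone.

Nothing was optimised in a solvent model: the gas-phase geometries are kept, and the energy in such a model is computed on them as they are; barriers are told in electronic energy, at B3LYP-D3(BJ)/def2-SVP; barriers are heights above the reactant at its lowest located minimum. The barrier of this step is 52.5 kcal/mol in a conductor-like polarizable continuum model of acetonitrile, 53.1 kcal/mol in the SMD (solvation model based on density) continuum model of acetonitrile, and the shift is +0.6 kcal/mol. Among the steps counted for the class, 167 in all, eight of ten shifts lie from +0.3 kcal/mol to +0.8 kcal/mol, around a median of +0.5 kcal/mol; this step is one of the counted; it lies within that span. For a further step that belongs to this class, to get the barrier in the SMD model of acetonitrile, add 0.5 kcal/mol to the one in the conductor-like model of acetonitrile, plus or minus 0.3 kcal/mol (so far does the span reach from its median); the margin is on the shift alone, not on how true either model is; the margin of this class is larger than half of its median shift (0.3 kcal/mol against 0.5 kcal/mol): in eight of ten counted steps the barrier shifts the same way, by +0.3 kcal/mol at one end and +0.8 kcal/mol at the other. Worked through for this step, 52.5 kcal/mol plus 0.5 kcal/mol equals 53.0 kcal/mol; in the SMD model of acetonitrile the calculation finds 53.1 kcal/mol, so that 0.1 kcal/mol lies between the two, inside the margin; the barrier in the conductor-like model of acetonitrile, left as it is, lies 0.6 kcal/mol from the value computed in the SMD model of acetonitrile. On the same geometries the more reliable ωB97M-V/def2-TZVP puts this step's gas-phase barrier 7.2 kcal/mol higher than B3LYP-D3(BJ)/def2-SVP does.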